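Let's start with the ring itself, `CC(=O)[C@@H:3]1[CH:6]=[CH:4][CH2:7][O:5][S@@:1]1=O`. Which groups sit on the reacting atoms? C3 carries an acetyl group and is bonded to S1. S1 carries a doubly bonded oxygen and is joined to O5. O5 is bonded to the methylene carbon C7, and C7 is bonded to C4. C4 and C6 share the one carbon-carbon double bond of the ring, and C6 closes the ring at C3. Count the ring atoms and you get six.

Now write the change out: `CC(=O)[C@@H:3]1[CH:6]=[CH:4][CH2:7][O:5][S@@:1]1=O>>CC(=O)/[CH:3]=[CH:6]/[CH:4]=[CH2:7].O=[S:1]=[O:5]`. The step drawn here, read from left to right, is a retro-hetero-Diels-Alder loss of sulfur dioxide from a sultine to a diene.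

What must change? Read both sides. C3-S1 breaks and C7-O5 breaks, so the ring opens in two places. C3-C6 rises to a double bond and C4-C7 rises to a double bond, while C6-C4 drops to a single bond. O5-S1 rises to a double bond. The acetyl group stays on C3. At the transition state the reacting atoms form a ring of six atoms, and the shape is endo, with the acetyl carbonyl group s-trans to the forming C3-C6 double bond.

So what do you want to know? How high is the barrier for this step? How far does that number move when the level of theory changes on the same structures? And where does the step end relative to the reactant?

Before any energy, fix the ground rules: barriers are counted from the reactant at its lowest located minimum; unless something else is named they are given in electronic energy, in the gas phase, at ωB97M-V/def2-TZVP//B3LYP-D3(BJ)/def2-SVP. Here the calculation gives a barrier in electronic energy above the reactant at its lowest located minimum at ωB97M-V/def2-TZVP//B3LYP-D3(BJ)/def2-SVP in the gas phase that comes to 22.9 kcal/mol.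

Is that the only number you can quote for this saddle point? Put the levels side by side. Across them, keeping the structures of the saddle point and of the minima on both sides as B3LYP-D3(BJ)/def2-SVP gave them, the barrier in electronic energy above the reactant at its lowest located minimum in the gas phase is 17.1 kcal/mol at B3LYP-D3(BJ)/def2-SVP, 16.5 kcal/mol at B3LYP-D3(BJ)/6-31G(d), 21.5 kcal/mol at ωB97X-D/def2-TZVP and 22.9 kcal/mol at ωB97M-V/def2-TZVP.

Now take the level that produced the geometries as your reference, and go through the others one at a time. Set against B3LYP-D3(BJ)/def2-SVP, B3LYP-D3(BJ)/6-31G(d)//B3LYP-D3(BJ)/def2-SVP moves the barrier, counted from the reactant at its lowest located minimum, by 0.6 kcal/mol, which counts as about the same, both in electronic energy in the gas phase. And the next one? Set against B3LYP-D3(BJ)/def2-SVP, ωB97X-D/def2-TZVP//B3LYP-D3(BJ)/def2-SVP raises the barrier, counted from the reactant at its lowest located minimum, by 4.4 kcal/mol, both in electronic energy in the gas phase.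

Where does the step lead? The calculation finds a reaction energy of 5.6 kcal/mol in electronic energy between the minima at the two ends of the path at B3LYP-D3(BJ)/def2-SVP in the gas phase. It also finds a reaction energy of 3.2 kcal/mol in electronic energy between the minima at the two ends of the path at ωB97M-V/def2-TZVP//B3LYP-D3(BJ)/def2-SVP in the gas phase.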